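Let us start with what the drawing tells us about `NC(=O)C[C@H:9]([OH:2])[CH3:3]`. C9 is the carbinol carbon. It carries four different things: the hydroxyl oxygen O2, the hydrogen H9, the methyl carbon C3, and a methylene group that leads on to the primary amide. The amide and the methylene appear unchanged on both sides of `NC(=O)C[C@H:9]([OH:2])[CH3:3]>>NC(=O)C[C-:9]=[OH+:2].[CH4:3]`; we leave them alone.

Now the products. Methane, `[CH4:3]`, leaves, and what remains is `NC(=O)C[C-:9]=[OH+:2]`, in which C9 has only two neighbours and is drawn with a negative formal charge next to a positive one on O2. To get there, C3-C9 breaks and C9-H9 breaks, while C3-H9 forms. In the drawing C9-O2 rises to a double bond. Both groups that depart sit on the same carbon, and they leave joined to each other. At the saddle point the reacting atoms C9, H9 and C3 form a ring of three.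

What do we want to know? How high is the climb for pulling methane off a single carbon in this way? How much energy separates the two ends of the path? And how much does the answer move when the same geometries are handed to another level?

We fix the convention: the level is B3LYP-D3(BJ)/def2-SVP in the gas phase and the energies are given in electronic energy, unless something else is named; a barrier is counted from the minimum at the reactant end of the path.

For the geometry's own level the calculation gives a barrier of 85.7 kcal/mol in electronic energy above the minimum at the reactant end of the path at B3LYP-D3(BJ)/def2-SVP in the gas phase. For the other end of the path it gives a reaction energy in electronic energy between the minima at the two ends of the path at B3LYP-D3(BJ)/def2-SVP in the gas phase that comes to 65.7 kcal/mol.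

Next we take the level whose name stands closest to that of the starting one. Here the calculation gives a barrier of 85.5 kcal/mol in electronic energy above the minimum at the reactant end of the path at B3LYP/def2-SVP//B3LYP-D3(BJ)/def2-SVP in the gas phase. Set against the starting level, in electronic energy in the gas phase, the change from B3LYP-D3(BJ)/def2-SVP to B3LYP/def2-SVP//B3LYP-D3(BJ)/def2-SVP moves the barrier, counted from the minimum at the reactant end of the path, by 0.2 kcal/mol, which counts as about the same. For the two ends we find a reaction energy in electronic energy between the minima at the two ends of the path at B3LYP/def2-SVP//B3LYP-D3(BJ)/def2-SVP in the gas phase that comes to 63.9 kcal/mol.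

Then we go on to the third level, again as single points on these geometries. The calculation gives a barrier of 89.8 kcal/mol in electronic energy above the minimum at the reactant end of the path at ωB97M-V/def2-TZVP//B3LYP-D3(BJ)/def2-SVP in the gas phase. Between the end points it gives a reaction energy in electronic energy between the minima at the two ends of the path at ωB97M-V/def2-TZVP//B3LYP-D3(BJ)/def2-SVP in the gas phase that comes to 63.5 kcal/mol. As for the barrier's shift, in electronic energy in the gas phase, the change from B3LYP-D3(BJ)/def2-SVP to ωB97M-V/def2-TZVP//B3LYP-D3(BJ)/def2-SVP raises the barrier, counted from the minimum at the reactant end of the path, by 4.2 kcal/mol.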